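The two reactants are `CC[C:6](C)=[N+:1]=[N-:3]` and `COC[C:4]#[CH:2]`. In the diazo compound, C6 carries an ethyl group and a methyl group and is drawn with a double bond to N1, which bears the formal positive charge. N1 is in turn joined to the terminal N3, which bears the formal negative charge. In the alkyne, C2 is the terminal carbon and carries only a hydrogen atom, whereas C4 carries the methoxymethyl group. The product `CC[C@@:6]1(C)[N:1]=[N:3][CH:2]=[C:4]1COC` is a ring of five atoms in which C6 has become a quaternary stereocentre that keeps its ethyl and methyl groups.

Reading the drawn structures side by side gives the list of changes. Two new bonds appear: C6-C4 forms between the substituted carbon of the diazo compound and the substituted carbon of the alkyne, and N3-C2 forms between the terminal nitrogen and the terminal carbon. Within the diazo unit, C6-N1 drops to a single bond. Within the alkyne, the triple bond C4-C2 ends as the double bond of the ring. At the transition state the reacting atoms form a ring of five atoms.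

Three questions remain open. Does the path hold an intermediate between the reactants and the ring? Where on the path does the transition state lie? How far has each of the two new bonds come at that point?

Two conventions are needed to follow the path: bond orders are Wiberg bond orders in the IAO basis, and energies are given in electronic energy at B3LYP-D3(BJ)/def2-SVP in the gas phase, unless something else is named, and a barrier is counted from the complex of the two partners. On the number of stages, the calculation finds that the path has a single stage.

The top of the profile is the place to look at the two contacts that close the ring. There, 32% into the stretch of the path in which the bonds change, the electronic energy at B3LYP-D3(BJ)/def2-SVP in the gas phase stands at 13.3 kcal/mol above the complex of the two partners; C6-C4 is 2.33 Å long (bond order 0.26), N3-C2 is 2.27 Å long (0.27). This point is the saddle point itself: the transition state lies at 32% of the stretch of the path in which the bonds change, and judged by how far the bond changes have come, the transition state is early. As for the two new bonds, at the transition state, C6-C4 and N3-C2 are about equally far along.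

The height of this point is the barrier of the step. The level of the geometry yields a barrier in electronic energy above the complex of the two partners at B3LYP-D3(BJ)/def2-SVP in the gas phase that comes to 13.3 kcal/mol. A single-point energy on the same geometries leads to a barrier in electronic energy above the complex of the two partners at ωB97M-V/def2-TZVP//B3LYP-D3(BJ)/def2-SVP in the gas phase that comes to 15.0 kcal/mol.

Beyond the saddle point, the quantity to watch is the place at which each new bond passes the midpoint of its change. In the calculation, C6-C4 reaches half of its change at 49% of the stretch of the path in which the bonds change, and N3-C2 reaches half of its change at 54% of that stretch.

What remains is the product end of the stretch, where the ring of the product can be inspected through the same two bonds and the energy of the system. Here, 98% into the stretch of the path in which the bonds change, the electronic energy at B3LYP-D3(BJ)/def2-SVP in the gas phase stands at 41.1 kcal/mol below the complex of the two partners; C6-C4 is 1.61 Å long (bond order 0.94), N3-C2 is 1.53 Å long (1.02).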